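I start with what is drawn. The reactant is `C[N:6]1[CH:1]=[CH:3]CNC1=O`, a six-membered ring. N6 carries a methyl group. On one side N6 is bonded to the carbonyl carbon of a urea unit, whose other nitrogen bears a hydrogen. On the other side N6 is bonded to C1. C1 is doubly bonded to C3, and C3 is joined to a methylene group that leads back to the second nitrogen.

Now the product, `C[N@+:6]12[CH-:1][C@H:3]1CNC2=O`. N6 bears a formal positive charge. C1 has a formal negative charge. The new bond N6-C3 forms. The atoms N6, C1 and C3 make a ring of three, fused to a five-membered ring. C1-C3 drops to a single bond. With labels the whole change is `C[N:6]1C(=O)NC[CH:3]=[CH:1]1>>C[N@@+:6]12C(=O)NC[C@@H:3]1[CH-:1]2`.

What would one expect from this alone? The forecaster reasoned that the lone pair on N6 is shared with the urea carbonyl and with the double bond, and that this sharing would be given up. It reasoned that the negative carbon would have no group to lean on. The forecaster argued that separating charge in a small neutral molecule should be very costly. The product should therefore lie high above the reactant, and the barrier should be very high. The forecaster concluded that the transition state would look like the product. The forecaster thought that a single bond formation would mean one smooth climb and a short descent, with no hidden second process.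

I need conventions next. On energies, what follows is electronic energy at B3LYP-D3(BJ)/def2-SVP in the gas phase wherever nothing else is named, with each barrier counted from the minimum at the reactant end of the path. On bonds, the bond orders are of Wiberg's kind, in the IAO basis.

Now I walk the path. I watch one distance, from N6 to C3, and the energy beside it. Where is the top? The calculation gives the summit plainly: at 43% of the stretch of the path in which the bonds change the electronic energy at B3LYP-D3(BJ)/def2-SVP in the gas phase is 92.3 kcal/mol above the minimum at the reactant end of the path, with N6-C3 at 1.82 Å (bond order 0.53). For the height of this step I take a 92.3 kcal/mol barrier in electronic energy above the minimum at the reactant end of the path at B3LYP-D3(BJ)/def2-SVP in the gas phase. The second level, on the same geometry, gives an 88.4 kcal/mol barrier in electronic energy above the minimum at the reactant end of the path at ωB97M-V/def2-TZVP//B3LYP-D3(BJ)/def2-SVP in the gas phase.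

On the height: the blind forecast of 62.0 kcal/mol for the barrier in electronic energy above the minimum at the reactant end of the path at B3LYP-D3(BJ)/def2-SVP in the gas phase lies 30.3 kcal/mol under the calculated value.

Next I ask where the summit stands among the bond changes. On the position: the blind forecast that the transition state would be late does not hold: judged by how far the bond changes have come, the transition state is central.

I move on toward the product end. I look at the three-membered ring once more and at what the energy is there. The calculation gives this near the end of the stretch: at 93% of the stretch of the path in which the bonds change the electronic energy at B3LYP-D3(BJ)/def2-SVP in the gas phase is 81.7 kcal/mol above the minimum at the reactant end of the path, with N6-C3 at 1.57 Å (bond order 0.83).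

One question is left. How many stages does the path have? On the shape: the blind forecast that the path would run in one stage holds: the path has a single stage.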